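The 3-fluorophenyl member: `C[C:3]1=[C:1](c2cccc(F)c2)[C@@H:8]2CC[C@H:5]1[C:7]2=[O:2]>>C[C:3]1=[CH:5]CC[CH:8]=[C:1]1c1cccc(F)c1.[C-:7]#[O+:2]`. The chloro member: `C[C:3]1=[C:1](Cl)[C@@H:8]2CC[C@H:5]1[C:7]2=[O:2]>>C[C:3]1=[CH:5]CC[CH:8]=[C:1]1Cl.[C-:7]#[O+:2]`.

The two reactions shown share their class: either one, taken from left to right as drawn, is a cheletropic loss of carbon monoxide from a cyclic ketone to a diene.

Same in both: the left-hand side is one bicyclic ketone. Its six-membered carbon ring runs through C1, C3, C5, two methylene carbons and C8, with a double bond between C1 and C3. The carbonyl carbon C7 bridges that ring from C5 to C8, and O2 is its oxygen. The right-hand side is two separate molecules: a six-membered ring diene, and carbon monoxide, made up of C7 and O2.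

Two bonds are gone on the right-hand side: C8-C7 and C5-C7. No new bond joins two atoms that were unbonded on the left-hand side; the new bonding lies in the bond orders as drawn. C8-C1 rises to a double bond, C3-C5 rises to a double bond, C1-C3 drops to a single bond, and C7-O2 rises to a triple bond. The diene chain reads C8, C1, C3, C5.

The one changed group is the group on C1: a 3-fluorophenyl ring in the 3-fluorophenyl member, a chlorine atom in the chloro member. On the left-hand side, it stands on a carbon of the ring double bond, next to C8, which carries one of the two bonds that break. C1 itself has no bond to C7. On the right-hand side, the group stands on C1 as an inner carbon of the diene, directly on an atom whose bonds have changed.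

Gas phase and electronic energy are common to the four reaction energies; at neither level is a structure relaxed again: reactants and products stand as optimised at B3LYP-D3(BJ)/def2-SVP; a reaction energy is, for both members, the difference between the separate, relaxed molecules of the two sides, left-hand side subtracted from right-hand side; lower means more negative or less positive, and a lower member is named only where the two differ by more than 1.0 kcal/mol.

The 3-fluorophenyl member's reaction energy at M06-2X/def2-TZVP amounts to 8.1 kcal/mol, the chloro member's to 6.1 kcal/mol; the chloro member's reaction energy is the lower of the two, by 2.0 kcal/mol.

At ωB97M-V/def2-TZVP the reaction energy of the 3-fluorophenyl member is 10.1 kcal/mol and that of the chloro member 8.5 kcal/mol: a difference of 1.6 kcal/mol, and the chloro member lies lower.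

The difference, the chloro member's reaction energy less the 3-fluorophenyl member's, is itself a reaction energy: that of a formal exchange, the chloro member's reaction run forwards and the 3-fluorophenyl member's run backwards.

On going from M06-2X/def2-TZVP to ωB97M-V/def2-TZVP the reaction energy of the 3-fluorophenyl member shifts by +2.0 kcal/mol, the one of the chloro member by +2.4 kcal/mol; the difference was -2.0 kcal/mol and becomes -1.6 kcal/mol: a change of 0.4 kcal/mol.

From 264 reactions of this class 320 pairs were formed and counted: a pair's difference changes by a median of 0.3 kcal/mol, against 1.8 kcal/mol for a reaction energy alone, both as sizes; in eight pairs out of ten the change is 0.5 kcal/mol or less; a lower member can be named at M06-2X/def2-TZVP in 173 pairs: at ωB97M-V/def2-TZVP the same member is lower in 154, the other in none, and the call is too close in 19; this pair is part of that count.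

Looking ahead to the next pair of this class, the difference at ωB97M-V/def2-TZVP can be put equal to the one at M06-2X/def2-TZVP, a rule that is off by 0.5 kcal/mol or less eight times out of ten; in 154 of the 173 ranked pairs the lower member stays the same; the 0.3 kcal/mol of a difference compares with 1.8 kcal/mol for a reaction energy on its own: at least double; the 0.5 kcal/mol reflects how the differences scatter, not how accurate either level is.

This pair: a change of 0.4 kcal/mol in the difference, within the 0.5 kcal/mol that covers eight pairs in ten; and the chloro member keeps the lower reaction energy from M06-2X/def2-TZVP to ωB97M-V/def2-TZVP.

How often such an estimate holds was counted on some computed cases of the class; for further cases it may hold less often.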